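Here is the step as drawn: `c1cc([C@@H:7]([C:5]#[CH:3])[O:8][CH:6]=[CH2:2])ccn1>>c1cc([CH:7]=[C:5]=[CH:3][CH2:2][CH:6]=[O:8])ccn1`. I read the groups. C7 carries a pyridyl ring, one hydrogen, the alkyne carbon C5 and the ether oxygen O8. O8 is bonded to C6, and C6 is double-bonded to the methylene end C2. C5 is triple-bonded to C3, the terminal carbon with one hydrogen. I count along the chain from C2 through C6, O8, C7 and C5 to C3, and that makes six atoms.

Now the bonds. C2-C3 forms. O8-C7 breaks. C6-O8 rises to a double bond, and C7-C5 rises to a double bond. C2-C6 drops to a single bond. C5-C3 drops to a double bond. The reacting atoms form a ring of six atoms at the transition state.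

As drawn, from left to right, this step is a propargyl Claisen-type [3,3]-sigmatropic rearrangement to an allene.

Next I take the forecaster's line. The forecaster reasoned that the breaking carbon-oxygen bond would polarise toward oxygen. That should leave partial positive character on C7. The forecaster judged that the electron-poor ring would do little to help. The barrier should then be near the unsubstituted propargyl case or slightly above it. The forecaster reasoned that forming the allene would make the step less downhill than the simple allyl version. Turning the enol ether into a carbonyl should still be a strong driving force. Conjugation of the ring with the new double bond should add some stabilization in the product. The forecaster concluded that the net change should be clearly exothermic.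

Now I need an energy for the climb. The level is ωB97M-V/def2-TZVP//B3LYP-D3(BJ)/def2-SVP in the gas phase and the energies are given in electronic energy, unless something else is named; a barrier is counted from the reactant at its lowest located minimum. The calculation gives a barrier in electronic energy above the reactant at its lowest located minimum at ωB97M-V/def2-TZVP//B3LYP-D3(BJ)/def2-SVP in the gas phase that comes to 30.5 kcal/mol. The blind forecast of 27.0 kcal/mol for the barrier in electronic energy above the reactant at its lowest located minimum at ωB97M-V/def2-TZVP//B3LYP-D3(BJ)/def2-SVP in the gas phase came out 3.5 kcal/mol too low.

I start from that bare number and change the kind of energy. Zero-point energy is the vibrational energy a molecule keeps even in its lowest state. With that term added, I have a barrier in electronic energy with zero-point energy above the reactant at its lowest located minimum at ωB97M-V/def2-TZVP//B3LYP-D3(BJ)/def2-SVP in the gas phase that comes to 28.7 kcal/mol. Next comes a barrier in enthalpy above the reactant at its lowest located minimum at ωB97M-V/def2-TZVP//B3LYP-D3(BJ)/def2-SVP in the gas phase that comes to 28.5 kcal/mol. Moving on, I reach a barrier in free energy (harmonic, 1 atm) above the reactant at its lowest located minimum at ωB97M-V/def2-TZVP//B3LYP-D3(BJ)/def2-SVP in the gas phase that comes to 29.3 kcal/mol. The standard state changes now, and I read a barrier in free energy (harmonic, 1 M) above the reactant at its lowest located minimum at ωB97M-V/def2-TZVP//B3LYP-D3(BJ)/def2-SVP in the gas phase that comes to 29.3 kcal/mol. Then the low modes get their treatment, which leaves a barrier in free energy (low modes after Grimme, 1 atm) above the reactant at its lowest located minimum at ωB97M-V/def2-TZVP//B3LYP-D3(BJ)/def2-SVP in the gas phase that comes to 29.2 kcal/mol. With both changes in place, I note a barrier in free energy (low modes after Grimme, 1 M) above the reactant at its lowest located minimum at ωB97M-V/def2-TZVP//B3LYP-D3(BJ)/def2-SVP in the gas phase that comes to 29.2 kcal/mol.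

Where does the step lead? The path ends at a reaction energy in electronic energy between the minima at the two ends of the path at ωB97M-V/def2-TZVP//B3LYP-D3(BJ)/def2-SVP in the gas phase that comes to -26.0 kcal/mol. The same path also carries a reaction energy in electronic energy between the minima at the two ends of the path at B3LYP-D3(BJ)/def2-SVP in the gas phase that comes to -29.6 kcal/mol. The two sides give a reaction energy in electronic energy between the separate, relaxed molecules of the two sides at ωB97M-V/def2-TZVP//B3LYP-D3(BJ)/def2-SVP in the gas phase that comes to -25.9 kcal/mol. The blind forecast of -14.0 kcal/mol for the reaction energy in electronic energy between the separate, relaxed molecules of the two sides at ωB97M-V/def2-TZVP//B3LYP-D3(BJ)/def2-SVP in the gas phase came out 11.9 kcal/mol too high.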